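`CC(=O)N(C)[C:2](/[CH:5]=[CH:3]\[CH:1]=[CH2:7])=[CH2:8]`

The only substituent on the open chain sits on C2: an amide nitrogen that also carries a methyl group and an acetyl group. C2 bears no hydrogen, and its chain neighbours are C8, a methylene end, and C5, which bears one hydrogen. The reaction as drawn is `CC(=O)N(C)[C:2](/[CH:5]=[CH:3]\[CH:1]=[CH2:7])=[CH2:8]>>CC(=O)N(C)[C:2]1=[CH:5][CH:3]=[CH:1][CH2:7][CH2:8]1`. The step drawn here, read from left to right, is a 6 pi electrocyclic ring closure. The reactant is an open-chain conjugated triene running C8, C2, C5, C3, C1, C7, with double bonds at C2-C8, C3-C5 and C7-C1. The middle double bond, C3-C5, is drawn cis: C2 and C1 stand on the same side of it. C3 and C1 each bear one hydrogen, and C7 is the second methylene end, so the chain has an unsubstituted terminus at C7 and a terminus at C8 whose neighbour carries the amide nitrogen. These two termini are the atoms that join: C7-C8 forms, and it is the only new bond between atoms of the chain. In the same step C7-C1 drops to a single bond, C3-C5 drops to a single bond, and C2-C8 drops to a single bond. C1-C3 rises to a double bond and C5-C2 rises to a double bond. No bond to hydrogen changes, and the nitrogen stays on C2 with its methyl and acetyl groups. The product is a six-membered ring closed by C7-C8, with two ring double bonds, C1-C3 and C5-C2, and two neighbouring methylene groups, C7 and C8; C2 now bears the amide nitrogen on a ring double bond. Both barriers are electronic energies in the gas phase, counted from the reactant at its lowest located minimum, on geometries from B3LYP-D3(BJ)/def2-SVP. From B3LYP-D3(BJ)/def2-SVP to B3LYP-D3(BJ)/def2-TZVP this step's barrier goes from 25.3 kcal/mol to 26.0 kcal/mol: by +0.7 kcal/mol. The 171 steps of its class computed alike show +0.6 kcal/mol in the median for that change, eight of ten between +0.1 kcal/mol and +1.0 kcal/mol: this step lies inside that span. A next step of this class computed alike: its barrier at B3LYP-D3(BJ)/def2-SVP plus the class's median, give or take 0.5 kcal/mol, is what to expect at B3LYP-D3(BJ)/def2-TZVP: it held in eight of ten or more of these steps. For this step the sum is 25.9 kcal/mol and the barrier at B3LYP-D3(BJ)/def2-TZVP 26.0 kcal/mol: 0.1 kcal/mol apart, within the allowance; with nothing added the two barriers lie 0.7 kcal/mol apart; this step is one of the 171 steps counted.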